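`CC(C)C[C:7](/[CH:8]=[CH:9]\[CH:4]=[CH:5]\C)=[C:6]=O`

Notes to self on this one. The isobutyl group sits on C7, and C7 is also the ketene carbon that carries a substituent: it is double-bonded to C6, and C6 carries the oxygen and nothing else beyond C7. At the other end of the chain, C5 bears a methyl group and one hydrogen. The step as drawn: `CC(C)C[C:7](/[CH:8]=[CH:9]\[CH:4]=[CH:5]\C)=[C:6]=O>>CC(C)C[C:7]1=[CH:8][CH:9]=[CH:4][C@@H:5](C)[C:6]1=O`. As drawn, from left to right, this step is a six-electron ring closure of a dienylketene to a cyclohexa-2,4-dienone.

The reactant is open-chain. Walking along it, the carbons run C6, C7, C8, C9, C4, C5, and C8, C9 and C4 each hold one hydrogen. Double bonds sit at C6-C7, C8-C9 and C4-C5, with single bonds at C7-C8 and C9-C4 between them. The C8-C9 double bond is drawn cis: C7 and C4 stand on the same side of it. The C4-C5 double bond is drawn trans, with C9 and the methyl group on opposite sides. That cis link is what puts the two chain ends, C6 and C5, in one molecule ready to be joined as drawn.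

One bond forms: C6-C5. No bond breaks. C7-C8 rises to a double bond, and C9-C4 rises to a double bond. C6-C7 drops to a single bond, C8-C9 drops to a single bond, and C4-C5 drops to a single bond. The product `CC(C)C[C:7]1=[CH:8][CH:9]=[CH:4][C@@H:5](C)[C:6]1=O` has a new six-membered carbon ring: C6 is now a ring ketone carbon, C5 a saturated ring carbon with its methyl group, its hydrogen and a defined configuration, and C7 still holds the isobutyl group.

Counted from the reactant at its lowest located minimum: electronic energies, gas phase, geometries from B3LYP-D3(BJ)/def2-SVP throughout. This step's barrier is 11.9 kcal/mol at M06-2X/def2-TZVP and 11.3 kcal/mol at ωB97M-V/def2-TZVP: it moves by -0.6 kcal/mol. Of its class 83 steps are computed alike: for them that move has a median of -0.7 kcal/mol, and eight of ten lie between -1.1 kcal/mol and -0.4 kcal/mol: this step lies inside that span. For a next step of this class computed alike: add the class's median to the barrier at M06-2X/def2-TZVP and allow for 0.4 kcal/mol: in eight of ten or more of these steps the sum lay that near the barrier at ωB97M-V/def2-TZVP. This step's own sum, 11.2 kcal/mol, misses its barrier at ωB97M-V/def2-TZVP by 0.1 kcal/mol: within the allowance; with nothing added the two barriers lie 0.6 kcal/mol apart; this step is one of the 83 steps counted.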